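`CC(=O)/[CH:3]=[CH:6]/[CH2:4][O:8][C:2](C)=[CH2:5]>>CC(=O)[C@H:3]([CH2:5][C:2](C)=[O:8])[CH:6]=[CH2:4]`

`C[C:2](=[CH2:5])[O:8][CH2:4]/[CH:6]=[CH:3]/C1CCCC1>>C[C:2]([CH2:5][C@H:3](C1CCCC1)[CH:6]=[CH2:4])=[O:8]`

Taken from left to right as drawn, each of the two reactions is a Claisen-type [3,3]-sigmatropic rearrangement of an allyl vinyl or allyl aryl ether, sulfide or amine.

The acetyl member and the cyclopentyl member share one six-atom chain on the left-hand side: C5 is doubly bonded to C2, which carries a methyl group; C2 is joined through O8 to C4; and C4 is joined to C6, which is doubly bonded to C3. On the right-hand side of each stands a ketone, with O8 doubly bonded to C2, and C3 is a branch point carrying both C5 and C6. For both members, C5-C3 forms and O8-C4 breaks. C2-O8 rises to a double bond, and so does C4-C6, which leaves C4 as the end carbon of a vinyl group on C3. C5-C2 drops to a single bond, and C6-C3 drops to a single bond. The one group that is changed stands on C3: an acetyl group in the acetyl member, a cyclopentyl group in the cyclopentyl member. On the left-hand side, that group is directly on a carbon of the C6-C3 double bond. On the right-hand side, it is on C3 again, the carbon of the new C5-C3 bond, beside the vinyl group.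

A difference of 1.0 kcal/mol or less is too close to call; above that, the lower reaction energy is the more negative or less positive one; either member's reaction energy is a difference between the reactant and the product, each at its lowest located minimum: right-hand side less left-hand side; at neither level is a structure relaxed again: reactants and products stand as optimised at B3LYP-D3(BJ)/def2-SVP; what is compared throughout is the electronic reaction energy in the gas phase.

The acetyl member has a reaction energy of -18.4 kcal/mol at B3LYP-D3(BJ)/def2-SVP, the cyclopentyl member one of -17.6 kcal/mol; the two differ by 0.8 kcal/mol: too close to call.

Taken at ωB97M-V/def2-TZVP, the reaction energy is -20.2 kcal/mol in the acetyl member's case and -17.9 kcal/mol in the cyclopentyl member's, so that the acetyl member lies 2.3 kcal/mol lower.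

The difference, the cyclopentyl member's reaction energy less the acetyl member's, is itself a reaction energy: that of a formal exchange, the cyclopentyl member's reaction run forwards and the acetyl member's run backwards.

From B3LYP-D3(BJ)/def2-SVP to ωB97M-V/def2-TZVP, -1.8 kcal/mol is the shift of the acetyl member's reaction energy and -0.3 kcal/mol that of the cyclopentyl member's; with its sign, the difference is +0.8 kcal/mol before and +2.3 kcal/mol after the change, 1.5 kcal/mol apart.

In this class, where 1,459 pairs of 1,490 reactions are counted, a pair's difference changes by a median of 0.7 kcal/mol, against 1.1 kcal/mol for a reaction energy alone, both as sizes; in eight pairs out of ten the change is 1.5 kcal/mol or less; for the 1,071 pairs that can be ranked at B3LYP-D3(BJ)/def2-SVP, the ranking at ωB97M-V/def2-TZVP is the same in 929, reversed in 1 and too close to call in 141; this pair is one of the pairs counted for the class.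

For one more pair from the class, estimate the difference at ωB97M-V/def2-TZVP by the one at B3LYP-D3(BJ)/def2-SVP; eight times out of ten the two lie within 1.5 kcal/mol; the lower member stays the lower in 929 of 1,071 pairs that can be ranked; for a single reaction energy the median shift is 1.1 kcal/mol: above a difference's 0.7 kcal/mol, yet under twice that; whether either level is right in itself, these counts do not say.

This pair: a change of 1.5 kcal/mol in the difference, within the 1.5 kcal/mol that covers eight pairs in ten; and a ranking is possible at ωB97M-V/def2-TZVP (the acetyl member lower) but not at B3LYP-D3(BJ)/def2-SVP.

How often such an estimate holds was counted on some computed cases of the class; for further cases it may hold less often.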